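`C[C:2](F)=[C:1]=O.C1[CH:3]=[CH:8]1`

Which bonds have to be made and which broken among C2, C1, C3 and C8 in `C[C:2](F)=[C:1]=O.C1[CH:3]=[CH:8]1>>C[C@@:2]1(F)[C:1](=O)[C@H:3]2C[C@@H:8]12`?

The step drawn here, read from left to right, is a [2+2] cycloaddition of a ketene with an alkene to a cyclobutanone.

Two bonds have to be made: C2-C8 forms, and C1-C3 forms. No bond breaks in the drawn structures. C2-C1 drops to a single bond, and C3-C8 drops to a single bond.

What does each molecule bring to these changes? The ketene `C[C:2](F)=[C:1]=O` has C1 at its centre, double-bonded to oxygen on one side and to C2 on the other, and C1 carries no further group. C2 carries a methyl group and a fluorine atom. The alkene `[CH:8]1=[CH:3]C1` is cyclopropene, a three-membered ring of C3, C8 and one methylene carbon. Its double bond joins C3 to C8, and each of these two atoms carries one hydrogen.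

Which atom of one molecule meets which atom of the other? The carbon with the fluorine and the methyl group, C2, meets C8. The carbon with the oxygen, C1, meets C3. Nothing but the labels tells C3 from C8 in the drawn alkene.

What is new in the product? A four-membered ring of C2, C1, C3 and C8 now exists, and it shares C3-C8 with the three-membered ring. C1 is a ketone carbon between C2 and C3. C2 bears four single bonds: to the methyl group, the fluorine, C1 and C8. The product is drawn with a defined configuration at C2, C3 and C8.

Both barriers are electronic energies in the gas phase, counted from the separated molecules, on geometries from B3LYP-D3(BJ)/def2-SVP. From B3LYP/def2-SVP to B3LYP-D3(BJ)/def2-SVP this step's barrier goes from 6.9 kcal/mol to 2.1 kcal/mol: by -4.8 kcal/mol. Over 87 steps of the class, computed alike, that change has a median of -6.1 kcal/mol; its middle eight tenths run from -7.0 kcal/mol to -5.3 kcal/mol: this step lies over the upper end of that span. Add the class's median to a barrier at B3LYP/def2-SVP: in eight of ten or more of these steps the sum lay within 0.9 kcal/mol of the barrier at B3LYP-D3(BJ)/def2-SVP; on a next step of the class allow for as much. For this step the sum is 0.8 kcal/mol and the barrier at B3LYP-D3(BJ)/def2-SVP 2.1 kcal/mol: 1.3 kcal/mol apart, outside the allowance; with nothing added the two barriers lie 4.8 kcal/mol apart; this step is one of the 87 steps counted.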